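Let us begin with what the forecaster could see: the structures, the bonds that change and what was asked. It could see no number of the calculation. We put the step on the board as drawn: `n1c2[nH]c(SCC(N[c:2]3[cH:9][cH:1]ccc3CC)=O)nc2ccc1.[CH3:6]>>n1c2c(nccc2)[nH]c1SCC(=O)N[C:2]1[C@@H:9]([CH:1]=CC=C1CC)[CH3:6]`. Take the left side slowly. C9 is a ring carbon bearing one hydrogen, and it sits between C1, another such carbon, and C2, which carries the amide nitrogen. The ethyl group stands on the other ring neighbour of C2. Out at the end of the side chain we find a sulfur atom and a fused heterocycle. C6 is the carbon of the methyl radical. On the right side, C9-C6 forms, and C9 is joined to C1 and to C2 by single bonds. In kind, the step is an addition of a small carbon radical to a carbon of a six-membered aromatic ring.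

What would somebody with only these drawings say? The forecaster reasoned from methyl additions to benzene-like rings. It expected the barrier here to be a little below theirs for three reasons: no zero-point correction, slight stabilisation from the nitrogen, and long-range attraction. The forecaster reasoned that the gain of a carbon-carbon bond should make the step exothermic. It expected an early transition state, with a long forming bond between C9 and C6.

Now we bring in the calculation: the scale is gas-phase electronic energy, from the separated molecules. The neural network potential OrbMol v2 provided the energies and geometries. The step as a whole has a reaction energy of -17.4 kcal/mol between the separate, relaxed molecules of both sides. The transition state gives us a 7.7 kcal/mol barrier. The blind guess of 7.0 kcal/mol for the barrier ended up 0.7 kcal/mol too low. The path was followed from a single starting conformer.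

Let us look next at the ring bonds around C9. We write down a C9-C2 distance of 1.39 Å in the path's first minimum, a C9-C2 distance of 1.42 Å at the saddle point and a C9-C2 distance of 1.51 Å at the path's product end. On the other side of the same carbon we have C1-C9 at 1.39 Å at the path's start, a C1-C9 distance of 1.41 Å in the transition structure and a C1-C9 distance of 1.50 Å at the product end. That leaves the new bond on the board. Here we add a C9-C6 distance of 1.54 Å at the product end of the path and a C9-C6 distance of 2.18 Å at the saddle point. The guess of 2.28 Å for C9-C6 turned out 0.10 Å too long. The potential imitates ωB97M-V with def2-TZVPD. The energy of the separated reactants was raised by four tenths of a kcal/mol, to match DFT on steps of this kind.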